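Which bonds are made and broken, between which labelled atoms, in `CC(=O)N/[CH:9]=[CH:1]/[CH2:6][CH2:7]/[CH:5]=[CH:8]/C>>CC(=O)N[C@@H:9]([C@H:8](C)[CH:5]=[CH2:7])[CH:1]=[CH2:6]`, and how high is the barrier of this step? The step drawn here, read from left to right, is a Cope rearrangement.

The bond to be made is C8-C9, and the bond to be broken is C7-C6. C8-C5 drops to a single bond and C1-C9 drops to a single bond, while C5-C7 rises to a double bond and C6-C1 rises to a double bond.

The reactant is an open chain with no ring. Its amide nitrogen carries an acetyl group and one hydrogen, and it is bonded to C9. C9 is doubly bonded to C1, and this double bond is drawn trans. C1 is joined to the methylene carbon C6, C6 to the methylene carbon C7, and C7 to C5. C5 is doubly bonded to C8, again drawn trans, and C8 bears a methyl group. The two double bonds stand at the two ends of the six-atom stretch C9, C1, C6, C7, C5, C8, with the bond to be broken at its middle. The amide nitrogen sits on one end of this stretch and the methyl group on the other, and the four atoms between them bear nothing but hydrogen. At the saddle point the six reacting atoms form a ring, and its shape is a chair.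

The product is an open chain that holds the new C8-C9 bond. C9 now bears the amide nitrogen, a hydrogen and the vinyl group made of C1 and C6. C8 now bears the methyl group, a hydrogen and the vinyl group made of C5 and C7. Both C8 and C9 are drawn as stereocentres.

Barriers from the reactant at its lowest located minimum, in electronic energy, in the gas phase, on geometries optimised at B3LYP-D3(BJ)/def2-SVP. This step's barrier reads 38.4 kcal/mol at M06-2X/def2-TZVP and 40.3 kcal/mol at ωB97M-V/def2-TZVP, a move by +1.9 kcal/mol. Among the 506 steps of its class computed alike the median move is +2.2 kcal/mol; between +1.8 kcal/mol and +2.8 kcal/mol lie eight of ten: this step lies inside that span. In eight of ten or more of these steps the class's median, added to the barrier at M06-2X/def2-TZVP, gave the barrier at ωB97M-V/def2-TZVP to within 0.6 kcal/mol: on a next step of the class computed alike allow for that much. Tried on this step: 40.6 kcal/mol expected, 40.3 kcal/mol found at ωB97M-V/def2-TZVP: off by 0.3 kcal/mol, inside the allowance.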